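`[CH:7]#[N+:3][CH2-:1].C[C:9](C(F)(F)F)=[CH2:4]>>C[C@:9]1(C(F)(F)F)[CH:7]=[N:3][CH2:1][CH2:4]1`

`[CH:7]#[N+:3][CH2-:1].C[C:9](C=O)=[CH2:4]>>C[C@@:9]1(C=O)[CH:7]=[N:3][CH2:1][CH2:4]1`

As drawn, from left to right, either reaction is a 1,3-dipolar cycloaddition of a nitrile ylide to an alkene.

Both the trifluoromethyl member and the formyl member start from the same nitrile ylide, a three-atom chain. In it, C7 carries a hydrogen and is triple-bonded to N3, which bears the positive charge. N3 also holds C1, a methylene end with the negative charge. The alkene has the same frame in both members: a terminal methylene carbon, C4, double-bonded to C9, with a methyl group on C9. Two bonds form in each reaction: C7-C9 and C1-C4. C9-C4 drops to a single bond. The one group that is changed also sits on C9, an atom that gains a bond: the trifluoromethyl member has a trifluoromethyl group there, and the formyl member has a formyl group, whose carbon carries one hydrogen and a double bond to oxygen. Each product is a five-membered ring of four carbons and one nitrogen. Its ring runs from C9 through C7, N3, C1 and C4 back to C9. C7 keeps its hydrogen and now has a double bond to N3, while C9 carries the methyl group and the changed group.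

The energies at both levels rest on the geometries optimised at B3LYP-D3(BJ)/def2-SVP; the barriers are told in electronic energy, in the gas phase; a gap is called only where it is larger than 1.0 kcal/mol; either member's barrier starts from the separated molecules.

The barriers at M06-2X/def2-TZVP are 5.2 kcal/mol for the trifluoromethyl member and 3.8 kcal/mol for the formyl member: the formyl member has the lower one, by 1.4 kcal/mol.

The trifluoromethyl member comes to a barrier of 5.2 kcal/mol at ωB97M-V/def2-TZVP, the formyl member to one of 3.8 kcal/mol: the two lie 1.4 kcal/mol apart, and the formyl member has the lower barrier.

The trifluoromethyl member's barrier moves by 0.0 kcal/mol from M06-2X/def2-TZVP to ωB97M-V/def2-TZVP, the formyl member's by 0.0 kcal/mol; the gap, the formyl member's barrier less the trifluoromethyl member's, stays at -1.4 kcal/mol: no move, to the tenth.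

Across 72 counted pairs of 93 reactions in this class, a single barrier moves by a median of 0.3 kcal/mol, the gap of a pair by a median of 0.2 kcal/mol, signs left aside; eight of ten gaps keep within 0.4 kcal/mol; where the gap is called at M06-2X/def2-TZVP, in 62 pairs, the order holds at ωB97M-V/def2-TZVP in 59, turns in none and is too close to call in 3; this pair is among those counted.

If a further pair of this class is in question, the estimate of the gap at ωB97M-V/def2-TZVP is the gap at M06-2X/def2-TZVP, to within 0.4 kcal/mol in eight cases of ten; the barriers themselves move somewhat further: 0.3 kcal/mol in the median against 0.2 kcal/mol, less than twice as far; the 0.4 kcal/mol comes from the spread of the gaps' moves and holds nothing of the error of either level.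

This pair's gap moves by 0.0 kcal/mol, within the 0.4 kcal/mol that eight of ten keep; the pair's order holds: the formyl member has the lower barrier at M06-2X/def2-TZVP and at ωB97M-V/def2-TZVP.

How often such an estimate holds was counted on some computed cases of the class; for further cases it may hold less often.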